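`O=C1CC[N+:8](=[CH2:5])[N-:1]1.Fc1cccc([C:2]#[CH:9])c1`

A carbonyl group stands next to N1 and a fluorinated phenyl ring stands on C2 in the reaction as drawn, `O=C1CC[N+:8](=[CH2:5])[N-:1]1.Fc1cccc([C:2]#[CH:9])c1>>O=C1CC[N:8]2[CH2:5][C:2](c3cccc(F)c3)=[CH:9][N:1]12`. The step drawn here, read from left to right, is a 1,3-dipolar cycloaddition of an azomethine imine to an alkyne. One molecule on the left, `[CH2:5]=[N+:8]1CCC(=O)[N-:1]1`, is a five-membered ring of two nitrogen atoms and three carbon atoms. N1 carries the formal negative charge and is bonded to N8 and to the carbonyl carbon. N8 carries the formal positive charge; it is bonded to N1 and to a ring methylene carbon, and it has a double bond to C5, a methylene carbon outside the ring. The other molecule on the left, `[CH:9]#[C:2]c1cccc(F)c1`, is an alkyne with a triple bond between C2 and C9. C2 bears the phenyl ring, whose fluorine stands meta to the alkyne carbon substituent, and C9 bears one hydrogen. The right side holds one molecule, `O=C1CC[N:8]2[CH2:5][C:2](c3cccc(F)c3)=[CH:9][N:1]12`, and it carries no formal charges. Two bonds are new on the product side: C5-C2 joins the exocyclic methylene carbon to the aryl-bearing alkyne carbon, and N1-C9 joins the formerly negative nitrogen to the alkyne carbon that bears hydrogen. No bond is gone from the drawing. C5-N8 drops to a single bond, and C2-C9 drops from a triple to a double bond. N8, C5, C2, C9 and N1 make up a second five-membered ring, and it shares the bond between the two nitrogen atoms with the original ring. Reaction energies are differences between the separate, relaxed molecules of the two sides; electronic energies in the gas phase are used throughout; one set of geometries, optimised at B3LYP-D3(BJ)/def2-SVP, serves both levels. For this step the calculation gives a reaction energy of -62.7 kcal/mol at B3LYP-D3(BJ)/def2-SVP and of -53.2 kcal/mol at B3LYP-D3(BJ)/def2-TZVP: the reaction energy shifts by +9.5 kcal/mol. Within the class, over 448 counted steps, the median shift is +9.2 kcal/mol, with eight of ten between +8.2 kcal/mol and +10.2 kcal/mol; among those counted, this step lies inside that span. On a further step of the class, the reaction energy at B3LYP-D3(BJ)/def2-TZVP is estimated as the one at B3LYP-D3(BJ)/def2-SVP plus 9.2 kcal/mol, allowing 1.0 kcal/mol, as far as that span reaches from the median; what the margin covers is the shift's spread among the counted steps, not the error of either level. Applied to this step, the rule turns -62.7 kcal/mol into -53.5 kcal/mol (plus 9.2 kcal/mol); the value computed at B3LYP-D3(BJ)/def2-TZVP is -53.2 kcal/mol; the difference, 0.3 kcal/mol, is inside the margin; if the 9.2 kcal/mol is left out, the gap comes to 9.5 kcal/mol.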